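Student: What happens in this step, how high is its barrier, and how long are the reacting bonds at the saddle point?

Tutor: Begin with the groups on the reacting atoms in the drawn step, `c1ccc(cn1)[CH2:6][C:1]1=[C:4](C)C(=O)C(=C(C)C1=O)C.C1(=O)[N:2]([O:5])C(=O)c2ccccc21>>C1(C(=O)[C:1]([CH:6]c2cccnc2)=[C:4](C(C=1C)=O)C)C.c1cccc2c1C([N:2]([OH:5])C2=O)=O`. C6 is a methylene carbon that carries H6, a pyridine ring and C1. C1 belongs to a six-membered ring with two carbonyl groups, and it is double-bonded to C4, which bears a methyl group. In the other reactant, O5 is the oxygen on N2, and N2 sits between two carbonyl groups. C6-H6 breaks and H6-O5 forms.

In kind, the step is a hydrogen atom transfer to the phthalimide N-oxyl radical.

The forecaster was shown the drawings, the changing bonds, the method and what was asked, and no number. The forecaster reasoned that C6-H6 would be weak because the radical on C6 could spread into both rings. It expected a strong new bond to O5, and that alone would suggest a low barrier. It reasoned that both partners were electron-poor, so polar help for the oxygen radical should be weak. It also assumed that some binding between the partners would be lost when O5 lined up with C6-H6. The forecaster concluded that these factors would raise the barrier. The forecaster pictured a nearly symmetric transition state. It expected H6-O5 to be the shorter of the two bonds there because oxygen is smaller.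

Now to the calculation. The reactant has a C6-H6 length of 1.09 Å at the start of the path, and the product has H6-O5 measuring 0.98 Å at the product end. What about the transition state? The optimised structure shows 1.26 Å for H6-O5 and 1.32 Å for C6-H6 in the transition state. The forecast of 1.22 Å for H6-O5 is 0.04 Å shorter than the calculated value. Now C6-H6: the guess of 1.29 Å for C6-H6 is 0.03 Å shorter than the calculated value.

Next look at C1-C6, which joins C6 to the ring: the calculation finds C1-C6 at 1.51 Å at the start of the path, a C1-C6 distance of 1.46 Å at the saddle point and a C1-C6 distance of 1.38 Å at the path's product end. In the oxyl partner, the matching values are an N2-O5 distance of 1.25 Å at the reactant end, an N2-O5 distance of 1.31 Å in the transition structure and an N2-O5 distance of 1.36 Å at the product end of the path.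

How high does the barrier lie, then?

OrbMol v2 (a neural network potential) yielded both geometries and energies. The potential was built to copy ωB97M-V with def2-TZVPD. A small network taught on like steps at the potential's target DFT level adjusted the electronic energies and left the geometries unchanged.

The scale is gas-phase electronic energy, from the partners' complex.

This step has a barrier that comes to 21.4 kcal/mol. The blind guess of 12.0 kcal/mol for the barrier lies 9.4 kcal/mol under the calculated value. For the step as a whole, the computation shows a -5.0 kcal/mol reaction energy, from one end of the path to the other, where the products stay together as one complex. The barrier is counted from one conformer and arrangement of the partners, and a lower one may exist. Zero-point energy is not part of the electronic energies, while a hydrogen moves in this step. The drawing leaves out a hydrogen bond from the former H6 to a carbonyl oxygen (two bonds from C1), present at the end.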